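`CC(=O)[C:2]#[N+:1][N-:6]C.CC[C:9](C)=[CH2:8]`

C2-C9 and N6-C8 have to be made, and I read both off the drawing: `CC(=O)[C:2]#[N+:1][N-:6]C.CC[C:9](C)=[CH2:8]>>CC[C@:9]1(C)[C:2](C(C)=O)=[N:1][N:6](C)[CH2:8]1`. No atom leaves; every atom on the left stands in the product. C9-C8 drops to a single bond. C2-N1 is drawn triple on the left and double on the right.

As drawn, from left to right, this step is a 1,3-dipolar cycloaddition of a nitrile imine to an alkene.

Now I check the atoms one by one. C2 carries the acetyl group. N1 is bonded to both C2 and N6, and it bears the plus charge. N6 carries a methyl group and bears the minus charge. In the other molecule, C8 is the methylene end, and C9 carries a methyl group and an ethyl group. Joining C2 to C9 and N6 to C8 closes a five-membered ring in the product, made of C2, N1, N6, C8 and C9. The product has no formal charges. At the saddle point, the reacting atoms form a ring of five atoms.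

The saddle point and the minima on both sides were optimised at B3LYP-D3(BJ)/def2-SVP. Every other level here is a single point on those geometries. So I have three questions. How high is the barrier? What reaction energy goes with it? How far does each number differ from level to level?

The level here is B3LYP-D3(BJ)/def2-SVP in the gas phase and the kind of energy electronic energy, save where another is named; a barrier is measured from the separated molecules.

I begin with the geometry's own level. The calculation gives a 4.3 kcal/mol barrier at B3LYP-D3(BJ)/def2-SVP in the gas phase, in electronic energy, above the separated molecules. Beside it stands a reaction energy of -68.6 kcal/mol at B3LYP-D3(BJ)/def2-SVP in the gas phase, in electronic energy, between the separate, relaxed molecules of the two sides.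

Next come the other functionals, one at a time, and I start with those on the same basis set. The first single point carries a 13.0 kcal/mol barrier at B3LYP/def2-SVP//B3LYP-D3(BJ)/def2-SVP in the gas phase, in electronic energy, above the separated molecules. For the two ends of the step I note a reaction energy of -58.5 kcal/mol at B3LYP/def2-SVP//B3LYP-D3(BJ)/def2-SVP in the gas phase, in electronic energy, between the separate, relaxed molecules of the two sides. Going from B3LYP-D3(BJ)/def2-SVP to B3LYP/def2-SVP//B3LYP-D3(BJ)/def2-SVP, in electronic energy in the gas phase, raises the barrier, counted from the separated molecules, by 8.7 kcal/mol.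

I move on to the next level. What stands there? Here I write down a 4.7 kcal/mol barrier at PBE0-D3(BJ)/def2-SVP//B3LYP-D3(BJ)/def2-SVP in the gas phase, in electronic energy, above the separated molecules. The two ends of the step come out with a reaction energy of -77.7 kcal/mol at PBE0-D3(BJ)/def2-SVP//B3LYP-D3(BJ)/def2-SVP in the gas phase, in electronic energy, between the separate, relaxed molecules of the two sides. Going from B3LYP-D3(BJ)/def2-SVP to PBE0-D3(BJ)/def2-SVP//B3LYP-D3(BJ)/def2-SVP, in electronic energy in the gas phase, moves the barrier, counted from the separated molecules, by 0.4 kcal/mol, which counts as about the same.

The next level differs from the geometry's own level in both functional and basis set. I take its barrier now: a 9.6 kcal/mol barrier at M06-2X/6-311+G(d,p)//B3LYP-D3(BJ)/def2-SVP in the gas phase, in electronic energy, above the separated molecules. Its partner is a reaction energy of -72.0 kcal/mol at M06-2X/6-311+G(d,p)//B3LYP-D3(BJ)/def2-SVP in the gas phase, in electronic energy, between the separate, relaxed molecules of the two sides. Going from B3LYP-D3(BJ)/def2-SVP to M06-2X/6-311+G(d,p)//B3LYP-D3(BJ)/def2-SVP, in electronic energy in the gas phase, raises the barrier, counted from the separated molecules, by 5.3 kcal/mol.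

One level remains. It keeps the functional of the geometry's own level and swaps the basis set. This single point carries a 3.2 kcal/mol barrier at B3LYP-D3(BJ)/6-31G(d)//B3LYP-D3(BJ)/def2-SVP in the gas phase, in electronic energy, above the separated molecules. With it goes a reaction energy of -68.6 kcal/mol at B3LYP-D3(BJ)/6-31G(d)//B3LYP-D3(BJ)/def2-SVP in the gas phase, in electronic energy, between the separate, relaxed molecules of the two sides. Going from B3LYP-D3(BJ)/def2-SVP to B3LYP-D3(BJ)/6-31G(d)//B3LYP-D3(BJ)/def2-SVP, in electronic energy in the gas phase, lowers the barrier, counted from the separated molecules, by 1.1 kcal/mol.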